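`CC[C:2]#[N+:5][N-:4]/[C:6](OC)=[N:9]/C`

The bond to be made is C2-N9, and no bond has to be broken in `CC[C:2]#[N+:5][N-:4]/[C:6](OC)=[N:9]/C>>CC[c:2]1[n:5][n:4][c:6](OC)[n:9]1C`. The step drawn here, read from left to right, is a ring closure of an N-imidoyl nitrile imine to a 4H-1,2,4-triazole.

On the left, C2 carries the ethyl group and stands in a triple bond to N5, which bears the positive charge. N4 bears the negative charge and is joined to C6; C6 carries the methoxy group and a double bond to N9, and N9 carries the methyl group. On the right, these five atoms make up one ring with no formal charges. C2-N9 closes that ring.

The saddle point and the minima on both sides were optimised at B3LYP-D3(BJ)/def2-SVP in the gas phase. Every other level here is a single point on those geometries. Two questions are open. How high is the barrier at each level? And how far does each value lie from the one at the level of the geometries?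

What follows is electronic energy at B3LYP-D3(BJ)/def2-SVP in the gas phase, with each barrier counted from the reactant at its lowest located minimum, wherever nothing else is named. For the closure of the ring, the calculation gives a barrier that comes to 5.3 kcal/mol above the reactant at its lowest located minimum, in electronic energy at B3LYP-D3(BJ)/def2-SVP in the gas phase. Four single points come next. The first yields a barrier that comes to 5.7 kcal/mol above the reactant at its lowest located minimum, in electronic energy at B3LYP/6-31G(d)//B3LYP-D3(BJ)/def2-SVP in the gas phase. A second single point returns a barrier that comes to 4.5 kcal/mol above the reactant at its lowest located minimum, in electronic energy at B3LYP-D3(BJ)/6-31G(d)//B3LYP-D3(BJ)/def2-SVP in the gas phase. Third in line stands a barrier that comes to 5.9 kcal/mol above the reactant at its lowest located minimum, in electronic energy at M06-2X/6-31G(d)//B3LYP-D3(BJ)/def2-SVP in the gas phase. The fourth ends the series with a barrier that comes to 5.3 kcal/mol above the reactant at its lowest located minimum, in electronic energy at ωB97X-D/def2-TZVP//B3LYP-D3(BJ)/def2-SVP in the gas phase.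

Now the reaction energies, from the open chain to the ring. The starting value for the step as drawn is a -52.6 kcal/mol reaction energy between the reactant and the product, each at its lowest located minimum, in electronic energy at B3LYP-D3(BJ)/def2-SVP in the gas phase. The first single point has a -52.3 kcal/mol reaction energy between the reactant and the product, each at its lowest located minimum, in electronic energy at B3LYP/6-31G(d)//B3LYP-D3(BJ)/def2-SVP in the gas phase. The second has a -54.1 kcal/mol reaction energy between the reactant and the product, each at its lowest located minimum, in electronic energy at B3LYP-D3(BJ)/6-31G(d)//B3LYP-D3(BJ)/def2-SVP in the gas phase. The third has a -59.3 kcal/mol reaction energy between the reactant and the product, each at its lowest located minimum, in electronic energy at M06-2X/6-31G(d)//B3LYP-D3(BJ)/def2-SVP in the gas phase. The fourth has a -57.8 kcal/mol reaction energy between the reactant and the product, each at its lowest located minimum, in electronic energy at ωB97X-D/def2-TZVP//B3LYP-D3(BJ)/def2-SVP in the gas phase.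

That leaves the second question, for the barriers alone. Taking the single points in the same order, from B3LYP-D3(BJ)/def2-SVP to B3LYP/6-31G(d)//B3LYP-D3(BJ)/def2-SVP the barrier, counted from the reactant at its lowest located minimum, moves by 0.4 kcal/mol: the two values count as about the same; both barriers are in electronic energy in the gas phase. Next, from B3LYP-D3(BJ)/def2-SVP to B3LYP-D3(BJ)/6-31G(d)//B3LYP-D3(BJ)/def2-SVP the barrier, counted from the reactant at its lowest located minimum, moves by 0.8 kcal/mol: the two values count as about the same; both barriers are in electronic energy in the gas phase. For the third, from B3LYP-D3(BJ)/def2-SVP to M06-2X/6-31G(d)//B3LYP-D3(BJ)/def2-SVP the barrier, counted from the reactant at its lowest located minimum, moves by 0.6 kcal/mol: the two values count as about the same; both barriers are in electronic energy in the gas phase. For the fourth, from B3LYP-D3(BJ)/def2-SVP to ωB97X-D/def2-TZVP//B3LYP-D3(BJ)/def2-SVP the barrier, counted from the reactant at its lowest located minimum, moves by 0.0 kcal/mol: the two values count as about the same; both barriers are in electronic energy in the gas phase.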